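Bonds to make, from the step on the board, `CO[c:5]1o[cH:3][cH:4][cH:2]1.COC(OC)[CH:1]=[O:7]>>COC(OC)[C@@H:1]1[C@@:5]2(OC)O[C@H:3]([CH:4]=[CH:2]2)[O:7]1`: C5-C1 and C3-O7. Let us read the atoms off the drawing. C5 is the ring carbon of `CO[c:5]1[cH:2][cH:4][cH:3]o1` that carries the methoxy group, and C3 is the other ring carbon bonded to the ring oxygen. C1 is the aldehyde carbon of `COC([CH:1]=[O:7])OC`, the one carrying the dimethoxymethyl group, and O7 is the aldehyde oxygen. In the drawn product C1-O7 drops to a single bond, C5-C2 drops to a single bond, C4-C3 drops to a single bond, and C2-C4 rises to a double bond.

The step drawn here, read from left to right, is a hetero-Diels-Alder reaction of a diene with a heterodienophile.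

The saddle point and the minima on both sides are optimised at B3LYP-D3(BJ)/def2-SVP. At that saddle point the reacting atoms form a ring of six atoms, endo with dimethoxymethyl as the reference group. Every other level we write up is a single point on those structures.

So we have three questions for the board. How high does the saddle point stand? Where does the product side lie against the reactant side? And how far do those numbers differ from level to level?

Here the level is B3LYP-D3(BJ)/def2-SVP in the gas phase, energies are told in electronic energy and a barrier is measured from the separated molecules, save where something else is named.

For the saddle point, the calculation gives a barrier that comes to 18.5 kcal/mol in electronic energy above the separated molecules at B3LYP-D3(BJ)/def2-SVP in the gas phase. For the two sides we write down a reaction energy that comes to 0.1 kcal/mol in electronic energy between the separate, relaxed molecules of the two sides at B3LYP-D3(BJ)/def2-SVP in the gas phase.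

Now we keep the structures as they stand and change only the level. We fill two further columns, one after the other.

The column for the saddle point now holds a barrier that comes to 25.4 kcal/mol in electronic energy above the separated molecules at B3LYP/6-31G(d)//B3LYP-D3(BJ)/def2-SVP in the gas phase. In electronic energy in the gas phase, the change from B3LYP-D3(BJ)/def2-SVP to B3LYP/6-31G(d)//B3LYP-D3(BJ)/def2-SVP raises the barrier, counted from the separated molecules, by 6.9 kcal/mol. That single point also yields a reaction energy that comes to 6.3 kcal/mol in electronic energy between the separate, relaxed molecules of the two sides at B3LYP/6-31G(d)//B3LYP-D3(BJ)/def2-SVP in the gas phase.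

One column is left to fill. Its entry for the saddle point is a barrier that comes to 21.1 kcal/mol in electronic energy above the separated molecules at ωB97M-V/def2-TZVP//B3LYP-D3(BJ)/def2-SVP in the gas phase. For the two sides, this single point yields a reaction energy that comes to -3.6 kcal/mol in electronic energy between the separate, relaxed molecules of the two sides at ωB97M-V/def2-TZVP//B3LYP-D3(BJ)/def2-SVP in the gas phase. In electronic energy in the gas phase, the change from B3LYP-D3(BJ)/def2-SVP to ωB97M-V/def2-TZVP//B3LYP-D3(BJ)/def2-SVP raises the barrier, counted from the separated molecules, by 2.6 kcal/mol.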